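The 3-methoxyphenyl member: `COc1cccc([CH2:9][CH2:4][S@@:2](C)=[O:8])c1>>COc1cccc([CH:9]=[CH2:4])c1.C[S:2][OH:8]`. The formyl member: `C[S@@:2](=[O:8])[CH2:4][CH2:9]C=O>>C[S:2][OH:8].O=C[CH:9]=[CH2:4]`. The two reactions shown share their class: either one, taken from left to right as drawn, is a sulfoxide syn elimination.

The 3-methoxyphenyl member and the formyl member share a methyl sulfoxide whose sulfur, S2, carries O8 and a two-carbon chain, C4 then C9, and they share the sulfur-containing product. On the left-hand side of each reaction stands one molecule: S2 is bonded to C4, and C9 carries the hydrogen H9. On the right-hand side stand two molecules. One is an alkene with C9 and C4 as its doubly bonded carbons; the other holds the methyl group on S2, with S2 bonded to O8 and O8 bonded to the former H9. The right-hand side has the new H9-O8 bond, and C9-C4 rises to a double bond. The H9-C9 and C4-S2 bonds are lost. The sulfur-oxygen bond, drawn double on the left, is drawn single on the right. The one group that is changed stands on C9, a reacting atom, on both sides: a 3-methoxyphenyl group in the 3-methoxyphenyl member, a formyl group in the formyl member. The formyl carbon is bonded directly to C9. In the 3-methoxyphenyl group a ring carbon is bonded to C9, and the methoxy group stands further off, at the meta position of the ring.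

Reactants and products keep their gas-phase structures, and the solvent model is applied to these in a single-point calculation; lower means more negative or less positive, and a lower member is named only where the two differ by more than 1.0 kcal/mol; neither the kind of energy nor the level changes: each number is an electronic reaction energy at B3LYP-D3(BJ)/def2-SVP; either member's reaction energy is a difference between the separate, relaxed molecules of the two sides: right-hand side less left-hand side. In the gas phase the 3-methoxyphenyl member shows a reaction energy of 12.1 kcal/mol, the formyl member one of 11.4 kcal/mol; neither is named as the lower, since 0.7 kcal/mol is too close to call. In a conductor-like polarizable continuum model of toluene, 12.2 kcal/mol is computed as the reaction energy of the 3-methoxyphenyl member, 11.1 kcal/mol as that of the formyl member: the formyl member is lower in reaction energy by 1.1 kcal/mol. On paper, the formyl member's reaction forwards and the 3-methoxyphenyl member's backwards add up to an exchange, whose energy is the formyl member's reaction energy less the 3-methoxyphenyl member's. As the medium changes, the 3-methoxyphenyl member's reaction energy shifts by +0.1 kcal/mol, the formyl member's by -0.3 kcal/mol; the difference between the two changes by 0.4 kcal/mol, from -0.7 kcal/mol to -1.1 kcal/mol. For this class the count runs over 74 pairs, which draw on 69 reactions: 0.5 kcal/mol is the median size of a difference's change, 0.3 kcal/mol that of a reaction energy's shift; in eight pairs out of ten the change is 0.9 kcal/mol or less; a lower member can be named in the gas phase in 47 pairs: in the conductor-like model of toluene the same member is lower in 44, the other in none, and the call is too close in 3; this pair is one of the pairs counted for the class. For a pair of the class that was not counted, the difference in the conductor-like model of toluene can be put equal to the one in the gas phase, a rule that is off by 0.9 kcal/mol or less eight times out of ten; of the 47 ranked pairs the ranking survives in 44; in this class one reaction energy alone shifts no more than a difference changes: 0.3 kcal/mol against 0.5 kcal/mol in the median; the 0.9 kcal/mol reflects how the differences scatter, not how accurate the continuum model is. This pair's own difference changes by 0.4 kcal/mol between the two settings, within the rule's 0.9 kcal/mol; no ranking can be given in the gas phase; in the conductor-like model of toluene the formyl member is the lower.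

How often such an estimate holds was counted on some computed cases of the class; for further cases it may hold less often.

B3LYP-D3(BJ)/def2-SVP puts the gas-phase reaction energies too low: on the same geometries ωB97M-V/def2-TZVP gives +19.1 kcal/mol for the 3-methoxyphenyl member and +17.4 kcal/mol for the formyl member. By those values the formyl member has the lower reaction energy.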